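Start with the drawing. Drawn as a reaction, the methoxy closure is `COc1c[c:7]([N:3]=[N+:6]=[N-:5])[n:4]cn1>>COc1c[c:7]2[n:3][n:6][n:5][n:4]2cn1`. The azide chain N3, N6, N5 hangs on ring carbon C7, and ring nitrogen N4 stands right next to C7. The end of the chain, N5, reaches back to that neighbour: N4-N5 forms, so the chain closes onto the ring. No bond breaks as drawn. The hydrogen member, `[N-]=[N+]=Nc1ccncn1`, has that ring and that chain too, and it closes in the same way to `c1cc2nnnn2cn1`.

The one change sits on the ring carbon straight across from N4, which carries a methoxy group in one member and a plain hydrogen in the other. That carbon is further off: it is neither one of the atoms of the new bond nor a direct neighbour of them.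

From the structures one would expect the lone pair of N4 to push toward N5. The forecaster reasoned that a group feeding electron density into N4 would make the closure easier. It reasoned that the methoxy oxygen could pass its lone pair straight onto N4 from across the ring. It thought that this would make N4 a better nucleophile toward N5. The forecaster concluded that the methoxy member would have the lower barrier. It guessed a definite size for the gap too.

Energies are given in electronic energy at ωB97M-V/def2-TZVP//B3LYP-D3(BJ)/def2-SVP in the gas phase, unless something else is named, and a barrier is counted from the reactant at its lowest located minimum. On the order of the two members: the blind forecast that the methoxy member would have the lower barrier does not hold: the barrier in electronic energy above the reactant at its lowest located minimum at ωB97M-V/def2-TZVP//B3LYP-D3(BJ)/def2-SVP in the gas phase for the methoxy member, 22.0 kcal/mol, is higher than that for the hydrogen member, 20.6 kcal/mol. The blind forecast of 1.5 kcal/mol for the gap by which the methoxy member would lie below the other, both barriers taken in electronic energy above the reactant at its lowest located minimum at ωB97M-V/def2-TZVP//B3LYP-D3(BJ)/def2-SVP in the gas phase, came out 2.9 kcal/mol too large. Put as one difference between the two barriers, the barrier in electronic energy above the reactant at its lowest located minimum at ωB97M-V/def2-TZVP//B3LYP-D3(BJ)/def2-SVP in the gas phase of the methoxy member lies 1.4 kcal/mol above that of the hydrogen member.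

So what do the two transition states look like? The bond to look at is N4-N5, along with the two atoms it joins. The charges are IAO charges and the bond orders are of Wiberg's kind, in the IAO basis, at B3LYP-D3(BJ)/def2-SVP. The two members are about the same in the N4-N5 distance, the charge on N4 and the charge on N5, all at the transition state.

Next comes the place of each saddle point along its path: the transition state of the hydrogen member is early, and the transition state of the methoxy member is central.

Now the end of the step, with the ring closed in both members: the reaction energy in electronic energy between the separate, relaxed molecules of the two sides at ωB97M-V/def2-TZVP//B3LYP-D3(BJ)/def2-SVP in the gas phase for the methoxy member, 3.0 kcal/mol, is higher than that for the hydrogen member, -1.1 kcal/mol.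

One more look at the barriers, with the method used for the geometries: the barrier in electronic energy above the reactant at its lowest located minimum at B3LYP-D3(BJ)/def2-SVP in the gas phase for the hydrogen member, 21.0 kcal/mol, is lower than that for the methoxy member, 22.4 kcal/mol.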